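Notes to self on this step: `C[C:4]#[CH:3].C1COC([S:6][OH:9])O1>>C/[CH:4]=[CH:3]/[S@:6](C1OCCO1)=[O:9]`. Frontier orbitals of the two partners come up front. Partner A is `[CH:3]#[C:4]C`, which bears C3 and C4, and partner B is `[OH:9][S:6]C1OCCO1`, which bears S6, H9 and O9. Partner A has the HOMO of partner A at -7.3 eV at B3LYP-D3(BJ)/def2-SVP and the LUMO of partner A at 1.3 eV at B3LYP-D3(BJ)/def2-SVP. Partner B has the HOMO of partner B at -6.3 eV at B3LYP-D3(BJ)/def2-SVP and the LUMO of partner B at -0.2 eV at B3LYP-D3(BJ)/def2-SVP. Which pairing of frontier orbitals has the narrower gap? The gap from the HOMO of partner B to the LUMO of partner A at B3LYP-D3(BJ)/def2-SVP, 7.6 eV, is larger than the gap from the HOMO of partner A to the LUMO of partner B at B3LYP-D3(BJ)/def2-SVP, 7.1 eV.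

The step drawn here, read from left to right, is a syn addition of a sulfenic acid to an alkyne over five centres, giving the vinyl sulfoxide.

Now the drawing. C3 is the terminal alkyne carbon, and C4 carries the methyl group. S6 sits between O9 and a ring carbon, and O9 carries H9. That ring has five atoms, two of them oxygen. Two bonds form, C4-H9 and C3-S6, and one breaks, O9-H9. C4-C3 is drawn triple on the left, double on the right, and S6-O9 goes from single to double. Does all of this happen in one stage, and how far has each bond come at the transition state?

The path runs in one stage, through a saddle point with a single imaginary frequency of 895i cm-1. The optimised saddle point has 1.46 Å for C4-H9 and 2.33 Å for C3-S6 and 1.16 Å for O9-H9 at the transition state. For scale, the minima have O9-H9 measuring 0.97 Å at the reactant end of the path, then C4-H9 measuring 1.10 Å at the product end of the path and C3-S6 measuring 1.80 Å. By bond order is meant the Wiberg bond order in the IAO basis, by charge the IAO charge, at B3LYP-D3(BJ)/def2-SVP. C4-H9 has made 37% of its change in bond order at the transition state, C3-S6 has made 46% of its change in bond order, and O9-H9 has made 38% of its change in bond order. What about the two bonds at H9? Along the path O9-H9 and C4-H9 change together, and at the transition state, O9-H9 and C4-H9 are about equally far along. On average the three forming and breaking bonds stand at 40% of their change in bond order at the transition state, and the transition state is central.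

Which partner gives electrons? Partner B has given up 0.16 e of charge at the transition state, and partner A has taken up 0.16 e of charge at the transition state.

Energies from here on: unless the sentence names something else, read every energy as electronic energy at ωB97M-V/def2-TZVP on geometries from B3LYP-D3(BJ)/def2-SVP in the gas phase and every barrier as measured from the complex of the two partners. What does it cost to bend each partner into shape? In the calculation, the electronic distortion energy of partner A at B3LYP-D3(BJ)/def2-SVP in the gas phase, 19.1 kcal/mol, is smaller than that of partner B, 21.2 kcal/mol. Opposite those costs the calculation has an electronic interaction energy of -27.6 kcal/mol between the two distorted partners at the transition state at B3LYP-D3(BJ)/def2-SVP in the gas phase.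

How high is the climb? The calculation puts the step at a barrier that comes to 23.7 kcal/mol above the complex of the two partners, in electronic energy at ωB97M-V/def2-TZVP//B3LYP-D3(BJ)/def2-SVP in the gas phase. Where does the step end? The computed path closes with a reaction energy that comes to -22.0 kcal/mol between the minima at the two ends of the path, in electronic energy at ωB97M-V/def2-TZVP//B3LYP-D3(BJ)/def2-SVP in the gas phase.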